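We stand at the reactant end of the path and write the whole step on the board: `C[N:7]=[N+:9]=[N-:4].c1cc([C:5]#[CH:6])co1>>C[n:7]1[n:9][n:4][cH:6][c:5]1-c1ccoc1`. The step drawn here, read from left to right, is a 1,3-dipolar cycloaddition of an azide to an alkyne.

Let us read the left side atom by atom. The azide is a chain of three nitrogens, N7, N9 and N4, with a methyl group on N7, a formal positive charge on N9 and a formal negative charge on N4. N7 is drawn double to N9, and N9 double to N4. The alkyne carries its triple bond between C5 and C6; C6 bears a hydrogen, and C5 bears the furan ring, a five-membered ring with one oxygen. On the right side of the arrow stands a second five-membered ring, made of three nitrogens and two carbons, with the methyl group still on N7 and the furan ring still on C5. Reading the two sides against each other, we see two new bonds: N7-C5 forms, and N4-C6 forms. The ends of the azide chain are the atoms that meet the alkyne, N7 at the carbon with the furan ring, N4 at the carbon with the hydrogen.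

We fix our terms on the board now. Energies are given in electronic energy at B3LYP-D3(BJ)/def2-SVP in the gas phase and a barrier is counted from the complex of the two partners, unless something else is named. By bond order is meant the Wiberg bond order in the IAO basis, by charge the IAO charge.

Our eyes go to the pair N7-C5 and N4-C6 as we walk along the path: at 26% of the stretch of the path in which the bonds change, the electronic energy at B3LYP-D3(BJ)/def2-SVP in the gas phase is 19.7 kcal/mol above the complex of the two partners, with N7-C5 at 2.28 Å (bond order 0.21), N4-C6 at 2.16 Å (0.28).

How high is the saddle point? The calculation finds a 19.9 kcal/mol barrier at B3LYP-D3(BJ)/def2-SVP in the gas phase, in electronic energy, above the complex of the two partners. Beside it stands a 24.0 kcal/mol barrier at ωB97M-V/def2-TZVP//B3LYP-D3(BJ)/def2-SVP in the gas phase, in electronic energy, above the complex of the two partners.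

Where does the transition state lie on the path? 29% of the stretch of the path in which the bonds change lies before the transition state.

How far have the two forming bonds come at that point? Early or late is judged here by the bond orders: on average the two forming bonds have come 22% of their way at the transition state (early under 40%, late over 60%), which makes it early; the place on the way, in per cent of the stretch, is a second measure.

The path runs in one stage.

We then return to N7-C5 and N4-C6 on the other side of the saddle point: at 99% of the stretch of the path in which the bonds change, the electronic energy at B3LYP-D3(BJ)/def2-SVP in the gas phase is 54.4 kcal/mol below the complex of the two partners, with N7-C5 at 1.46 Å (bond order 1.15), N4-C6 at 1.38 Å (1.31).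

The path goes on beyond the point at 99% of that stretch: the energy there is still 13.7 kcal/mol above the minimum at the product end of the path. The step as a whole comes with a reaction energy of -68.1 kcal/mol at B3LYP-D3(BJ)/def2-SVP in the gas phase, in electronic energy, between the minima at the two ends of the path.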